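Start at the reactant end of the path, and take nothing there on trust except the drawing: `FC[C:4](CF)=[O+:5][O-:9].Fc1c(F)c(F)c(C[OH:1])c(F)c1F>>FC[C:4](CF)([O:5][OH:9])[O:1]Cc1c(F)c(F)c(F)c(F)c1F`. As drawn, from left to right, this step is an addition of the O-H bond of a single water or alcohol molecule across a carbonyl oxide, computed in the gas phase.

On the left stand two molecules. In the carbonyl oxide, C4 carries two fluoromethyl groups and a double bond to O5; O5 bears the formal positive charge and is joined to O9, which bears the formal negative charge. In the alcohol, O1 carries H1 and a methylene group, and that methylene group is bonded to a six-membered carbon ring bearing five fluorine atoms.

Now compare the two sides atom by atom. On the right, C4 is bonded to O1 and the former H1 is bonded to O9. So C4-O1 and O9-H1 are the new bonds, and O1-H1 breaks. C4-O5 drops to a single bond. The link between O5 and O9 stands on both sides, the two fluoromethyl groups stay on C4, and the fluorinated ring is drawn alike on both sides. A drawing shows two ends and nothing between them, so every claim about the path needs the calculation behind it.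

Before trusting any energy, fix its terms: unless the sentence names something else, read every energy as electronic energy at B3LYP-D3(BJ)/def2-SVP in the gas phase and every barrier as measured from the complex of the two partners. Bonds need the same care: the bond orders are of Wiberg's kind, in the IAO basis.

Now the atoms themselves. How far is O1 from C4, and how firmly does O1 hold H1? In the calculation, 3% into the stretch of the path in which the bonds change, the electronic energy at B3LYP-D3(BJ)/def2-SVP in the gas phase stands at 7.2 kcal/mol above the complex of the two partners; C4-O1 is 2.29 Å long (bond order 0.13), O9-H1 is 1.72 Å long (0.14), O1-H1 is 1.00 Å long (0.73).

Where is the transition state, then? The transition state is reached at 30% of the stretch of the path in which the bonds change. How high does it stand? The calculation finds a barrier of 8.7 kcal/mol above the complex of the two partners, in electronic energy at B3LYP-D3(BJ)/def2-SVP in the gas phase. Checked once more, that height comes out as a barrier of 9.1 kcal/mol above the complex of the two partners, in electronic energy at ωB97M-V/def2-TZVP//B3LYP-D3(BJ)/def2-SVP in the gas phase.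

Is that transition state early or late, and by what measure? Early or late is judged here by the bond orders: on average the three forming and breaking bonds have come 23% of their way at the transition state (early under 40%, late over 60%), which makes it early; the place on the way, in per cent of the stretch, is a second measure.

Do O9-H1 and O1-H1 change together, or one after the other? Along the path O9-H1 and O1-H1 change together. And where does each of the three bonds reach the middle of its change? O9-H1 is half changed at 41% of the stretch of the path in which the bonds change, O1-H1 is half changed at 42% of that stretch, and C4-O1 is half changed at 43% of that stretch. Along the path the bonds change in one stage.

Now H1 again: does it belong to O9 yet, and how long is C4-O1? On the computed path, 49% into the stretch of the path in which the bonds change, the electronic energy at B3LYP-D3(BJ)/def2-SVP in the gas phase stands at 0.0 kcal/mol above the complex of the two partners; C4-O1 is 1.92 Å long (bond order 0.57), O9-H1 is 1.03 Å long (0.65), O1-H1 is 1.47 Å long (0.22). The path goes on beyond the point at 49% of that stretch: the energy there is still 32.7 kcal/mol above the minimum at the product end of the path. The computed step has a reaction energy that comes to -32.7 kcal/mol between the minima at the two ends of the path, in electronic energy at B3LYP-D3(BJ)/def2-SVP in the gas phase.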